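In `CN(C)[c:7]1[c:13]([O:4][CH2:6][CH:8]=[CH2:12])[cH:2][cH:11][cH:1][cH:10]1>>CN(C)[C@@:7]1([CH2:12][CH:8]=[CH2:6])[C:13](=[O:4])[CH:2]=[CH:11][CH:1]=[CH:10]1`, the six-membered carbon ring carries two neighbouring substituents. C13 bears the oxygen O4, and C7, next to it, bears the dimethylamino group. From O4 an allyl chain runs out: C6 is the methylene on oxygen, C8 is the carbon with one hydrogen, and C12 is the terminal methylene, double-bonded to C8. The remaining ring atoms, C2, C11, C1 and C10, each carry one hydrogen, and C7 carries none.

Which atoms does the right-hand side link? C12 stands on C7 there, and C6 is the terminal methylene of the chain, so the allyl group is attached through the end that was free on the left. O4 stands on C13 alone, as a carbonyl oxygen.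

Two bonds are at stake: C7-C12 forms and O4-C6 breaks, in the same step. Around them, C13-O4 rises to a double bond, C6-C8 rises to a double bond, and C8-C12 drops to a single bond. In the ring, C7-C13, C10-C7, C13-C2 and C11-C1 each drop to a single bond, and C2-C11 and C1-C10 each rise to a double bond. The product, `[CH2:6]=[CH:8][CH2:12][C@@:7]1(N(C)C)[CH:10]=[CH:1][CH:11]=[CH:2][C:13]1=[O:4]`, is a ring ketone whose C7 bears both the dimethylamino group and the allyl chain. In the calculation, the ring of the reacting atoms O4, C6, C8, C12, C7 and C13 at the saddle point is a boat.

How high is the pass between these two structures? Energies are electronic, at B3LYP-D3(BJ)/def2-SVP; the barrier is counted from the minimum at the reactant end of the path; each number in a solvent rests on single points at the gas-phase geometries and is set against the gas phase; 0.5 kcal/mol or less counts as about the same. The calculation assigns this step a barrier of 35.0 kcal/mol in the gas phase. Acetonitrile lowers the barrier by 2.3 kcal/mol in the conductor-like model and lowers it by 1.4 kcal/mol in SMD. Toluene lowers the barrier by 1.2 kcal/mol in the conductor-like model and lowers it by 0.5 kcal/mol in SMD: the second counts as about the same as in the gas phase. Of the two solvents in the conductor-like model, acetonitrile gives the lower barrier, by 1.1 kcal/mol. Charges are IAO charges. The labelled atoms are the ring carbons C7, C13, C2, C11, C1 and C10, the oxygen O4 and the chain carbons C6, C8 and C12, and at them C7-C12 forms, O4-C6 breaks, and C13-O4, C6-C8, C8-C12, C7-C13, C10-C7, C13-C2, C2-C11, C11-C1 and C1-C10 change their order. Signs aside, the labelled atoms bear 0.38 e more charge at the transition state than at the reactant end of the path. Of every 100 steps computed alike whose labelled atoms bear over 0.10 e more charge, signs aside, at the transition state, acetonitrile in the conductor-like model lowers the barrier in 71, leaves it about the same in 20 and raises it in 9: this step is one of the 71 with the lower barrier; in SMD acetonitrile lowers this step's barrier. On the same geometries the more reliable ωB97M-V/def2-TZVP puts this step's gas-phase barrier about 9 kcal/mol higher than B3LYP-D3(BJ)/def2-SVP does, which would make it about 44 kcal/mol.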